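Student: Which bonds change when this molecule comes apart, and how high is the barrier?

Tutor: Look at what sits on the reacting atoms in `C1CC([C@@H:3]2[C@H:4]3[CH:9]=[CH:7][C@H:6]([CH:11]=[CH:5]3)[CH2:2]2)C1>>[cH:7]1[cH:9][cH:4][cH:5][cH:11][cH:6]1.C1CC([CH:3]=[CH2:2])C1`. C3 carries a cyclobutyl group and one hydrogen, and its neighbour C2 is a methylene carbon. The step drawn here, read from left to right, is a retro-Diels-Alder loss of an alkene from a bicyclooctadiene to an arene. The reactant `[CH:7]1=[CH:9][C@H:4]2[CH:5]=[CH:11][C@@H:6]1[CH2:2][C@@H:3]2C1CCC1` has a six-membered ring of C4, C9, C7, C6, C11 and C5, with double bonds at C9-C7 and C11-C5. C3 and C2 span that ring as a two-carbon bridge from C4 to C6. C4 and C6 each bear one hydrogen, and each is joined to two alkene carbons of the ring: C9 and C5 on C4, C7 and C11 on C6. Two bonds break: C4-C3 and C6-C2. C2-C3 rises to a double bond. The alkene that leaves is `C=CC1CCC1`, vinylcyclobutane. The six ring atoms end as benzene, `[cH:7]1[cH:9][cH:4][cH:5][cH:11][cH:6]1`. C4-C9, C4-C5, C7-C6 and C6-C11 gain double-bond character. C9-C7 and C11-C5, drawn double in the reactant, become bonds of that arene ring.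

Nothing was optimised in a solvent model: the gas-phase geometries are kept, and the energy in such a model is computed on them as they are; every barrier here is an electronic energy at B3LYP-D3(BJ)/def2-SVP; the zero of every barrier is the reactant at its lowest located minimum. This step's barrier is 27.7 kcal/mol in the gas phase and 27.3 kcal/mol in a conductor-like polarizable continuum model of acetonitrile: a change of -0.4 kcal/mol. Across the 158 steps counted in this class, this change of medium moves the barrier by -0.7 kcal/mol in the median; -1.2 kcal/mol to -0.1 kcal/mol covers eight of ten steps; this step, itself counted, lies within that span. Where a further step of this class comes in, its barrier in the gas phase less 0.7 kcal/mol stands for the one in the conductor-like model of acetonitrile, plus or minus 0.6 kcal/mol, the span's greatest distance from the median; the margin is as wide as the shift scatters in the class and says nothing of a model's accuracy; with 0.6 kcal/mol of margin on 0.7 kcal/mol, eight cases of ten share the sign of the shift, while its size runs from -1.2 kcal/mol to -0.1 kcal/mol. Worked through for this step, 27.7 kcal/mol less 0.7 kcal/mol equals 27.0 kcal/mol; the barrier computed in the conductor-like model of acetonitrile is 27.3 kcal/mol, a distance of 0.3 kcal/mol, inside the margin; without the 0.7 kcal/mol of the rule the gap is 0.4 kcal/mol. On the same geometries the more reliable ωB97M-V/def2-TZVP gives this step a gas-phase barrier of 34.7 kcal/mol.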